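Student: What happens, bond by bond, when the six-membered ring of `Cc1cnc(O)nn1` contracts to the three-membered ring of `C[C-]=[N+]=NC1(O)C=N1`, and how high is the climb?

Tutor: Let us start with what the drawings show. With labels the reactant is `C[c:4]1[n:6][n:2][c:9](O)[n:5][cH:8]1`. Its ring holds three carbons and three nitrogens. C4 carries a methyl group and sits between C8 and N6. C9 carries a hydroxyl group and sits between N2 and N5. C8 carries only a hydrogen and is joined to C4 and N5. In the product, `C[C-:4]=[N+:6]=[N:2][C:9]1(O)[N:5]=[CH:8]1`, a ring of three atoms is made up of C9, N5 and C8, and the hydroxyl group still stands on C9. The chain of N2, N6 and C4 now hangs from C9, with a formal negative charge on C4 and a formal positive charge on N6. Two bonds must therefore change as drawn: C4-C8 breaks and C9-C8 forms. The reacting atoms of the transition state make up a ring of five atoms.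

A forecaster who saw only these structures reasoned as follows. The forecaster argued that a delocalised ring is given up, that a three-membered ring is built and that charges are separated in the chain. It expected the methyl and hydroxyl groups to give too small a help to offset this, so the barrier should be very large. The forecaster reasoned that C8 could swing toward C9 only once it had loosened from C4, so C4-C8 should change before C9-C8. The forecaster thought that the product would lie high above the reactant, so the transition state should be late. From the lag between the two bonds it expected a path in two stages through a single transition state.

Now we walk along the path. Two conventions are needed for that. On energies, barriers are counted from the minimum at the reactant end of the path; unless something else is named they are given in electronic energy, in the gas phase, at B3LYP-D3(BJ)/def2-SVP. On bonding, by bond order is meant the Wiberg bond order in the IAO basis, by charge the IAO charge.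

Look at the distance from C8 to each of its two carbon partners near the start of the stretch: 1% into the stretch of the path in which the bonds change, the electronic energy at B3LYP-D3(BJ)/def2-SVP in the gas phase stands at 24.2 kcal/mol above the minimum at the reactant end of the path; C9-C8 is 2.15 Å long (bond order 0.01), C4-C8 is 1.45 Å long (1.19).

Next, keep your eye on the same two distances at the top of the profile. There, 77% into that stretch the energy stands at 109.5 kcal/mol; C9-C8 is 1.56 Å long (bond order 0.78), C4-C8 is 2.15 Å long (0.33). This is also the place of the saddle point, for the transition state comes at 77% of the stretch of the path in which the bonds change.

How high is the top? The calculation gives a 109.5 kcal/mol barrier in electronic energy above the minimum at the reactant end of the path at B3LYP-D3(BJ)/def2-SVP in the gas phase. On the same geometries the second level gives a 110.5 kcal/mol barrier in electronic energy above the minimum at the reactant end of the path at ωB97M-V/def2-TZVP//B3LYP-D3(BJ)/def2-SVP in the gas phase. On the height of the barrier: the blind forecast of 62.0 kcal/mol for the barrier in electronic energy above the minimum at the reactant end of the path at B3LYP-D3(BJ)/def2-SVP in the gas phase came out 47.5 kcal/mol too low.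

Where does each of the two bonds reach its midpoint? According to the calculation, C4-C8 reaches half of its change at 57% of the stretch of the path in which the bonds change, and C9-C8 reaches half of its change at 61% of that stretch. On the sequence: the blind forecast that C4-C8 would change before C9-C8 along the path stays open: the calculation does not settle it.

On the position of the saddle point: the forecast that the transition state would be late holds: judged by how far the bond changes have come, the transition state is late.

On the shape of the path: the forecast that the path would run in two stages does not hold: along the path the bonds change in one stage.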